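In the formate ester `CC(C)[CH2:8][C@H:2]([CH3:6])[O:4][CH:5]=[O:1]`, C2 bears the ester oxygen O4, one hydrogen and two different carbon neighbours: a methyl group and a methylene group, and the methylene group leads on to an isopropyl end. The methylene carbon is labelled C8 and the methyl carbon C6. O4 is joined to the formyl carbon C5, and C5 carries the carbonyl oxygen O1 through a double bond. Removal of a hydrogen from a neighbour of C2 by O1 opens a fork.

A methylene hydrogen, named H8, goes to O1 on two paths, one giving the E-alkene, `CC(C)[CH2:8][C@H:2](C)[O:4][CH:5]=[O:1]>>CC(C)/[CH:8]=[CH:2]/C.[O:4]=[CH:5][OH:1]`, and the other the Z-alkene, `CC(C)[CH2:8][C@@H:2](C)[O:4][CH:5]=[O:1]>>CC(C)/[CH:8]=[CH:2]\C.[O:4]=[CH:5][OH:1]`. The esters drawn for these two paths are mirror images, but either enantiomer can take either path. A methyl hydrogen, named H6, goes to O1 on the third path, `CC(C)C[C@H:2]([CH3:6])[O:4][CH:5]=[O:1]>>CC(C)C[CH:2]=[CH2:6].[O:4]=[CH:5][OH:1]`. All three paths end in formic acid and an alkene. On the two methylene paths, H8-O1 forms, H8-C8 breaks and C2-O4 breaks, while C8-C2 rises to a double bond. On the methyl path, H6-O1 forms, H6-C6 breaks and C2-O4 breaks, while C6-C2 rises to a double bond. On all three, O4-C5 rises to a double bond and C5-O1 drops to a single bond. The reacting atoms form a ring of six atoms at each transition state.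

How far have the forming and breaking bonds come at each transition state? What barrier does each path have? Do the two methylene paths, which differ only in the alkene formed, show different barriers? And what separates a methylene hydrogen from a methyl hydrogen?

The E-alkene methylene hydrogen path comes first. Bond orders are Wiberg bond orders in the IAO basis, at B3LYP-D3(BJ)/def2-SVP. Its optimised transition state has 1.37 Å for H8-O1 and 1.27 Å for H8-C8 and 2.12 Å for C2-O4 at the transition state of the E-alkene methylene hydrogen path. Bond by bond, H8-O1 has made 40% of its change in bond order, H8-C8 has made 48% of its change in bond order and C2-O4 has made 68% of its change in bond order. Comparing the new bond to the carbonyl oxygen with the old bond to the ester oxygen, at the transition state of the E-alkene methylene hydrogen path, H8-O1 is less advanced than C2-O4.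

The Z-alkene methylene hydrogen path passes through a transition state with 1.38 Å for H8-O1 and 1.27 Å for H8-C8 and 2.13 Å for C2-O4 at the transition state of the Z-alkene methylene hydrogen path. In bond order, H8-O1 has made 39% of its change in bond order, H8-C8 has made 48% of its change in bond order and C2-O4 has made 68% of its change in bond order. Here as well, at the transition state of the Z-alkene methylene hydrogen path, H8-O1 is less advanced than C2-O4.

The methyl hydrogen path has a transition state with 1.33 Å for H6-O1 and 1.30 Å for H6-C6 and 2.09 Å for C2-O4 at the transition state of the methyl hydrogen path. Counted in bond order, H6-O1 has made 44% of its change in bond order, H6-C6 has made 51% of its change in bond order and C2-O4 has made 66% of its change in bond order. On the position of the saddle points, the transition state is central in all three paths.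

The next question is the height of the barriers. Unless something else is named, an energy here is an electronic energy at ωB97M-V/def2-TZVP on geometries from B3LYP-D3(BJ)/def2-SVP in the gas phase, and a barrier is counted from the reactant at its lowest located minimum. Taking the paths in turn, the calculation gives a 49.4 kcal/mol barrier in electronic energy above the reactant at its lowest located minimum at ωB97M-V/def2-TZVP//B3LYP-D3(BJ)/def2-SVP in the gas phase on the E-alkene methylene hydrogen path. Next comes a 51.1 kcal/mol barrier in electronic energy above the reactant at its lowest located minimum at ωB97M-V/def2-TZVP//B3LYP-D3(BJ)/def2-SVP in the gas phase on the Z-alkene methylene hydrogen path. For the third, the computed value is a 50.4 kcal/mol barrier in electronic energy above the reactant at its lowest located minimum at ωB97M-V/def2-TZVP//B3LYP-D3(BJ)/def2-SVP in the gas phase on the methyl hydrogen path.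

Two of these call for a direct comparison: the barrier in electronic energy above the reactant at its lowest located minimum at ωB97M-V/def2-TZVP//B3LYP-D3(BJ)/def2-SVP in the gas phase of the E-alkene methylene hydrogen path and that of the methyl hydrogen path lie 1.0 kcal/mol apart, which counts as about the same. The E-alkene methylene hydrogen path and the methyl hydrogen path lie too close to name a winner. Across the series, the barriers span a range of 1.7 kcal/mol between the lowest and the highest value of the barrier in electronic energy above the reactant at its lowest located minimum at ωB97M-V/def2-TZVP//B3LYP-D3(BJ)/def2-SVP in the gas phase in the series.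

Do the two alkene geometries set the methylene paths apart? In the calculation, the barrier in electronic energy above the reactant at its lowest located minimum at ωB97M-V/def2-TZVP//B3LYP-D3(BJ)/def2-SVP in the gas phase on the E-alkene methylene hydrogen path, 49.4 kcal/mol, is lower than that on the Z-alkene methylene hydrogen path, 51.1 kcal/mol. And the methyl path beside the path to the Z-alkene? Here, the barrier in electronic energy above the reactant at its lowest located minimum at ωB97M-V/def2-TZVP//B3LYP-D3(BJ)/def2-SVP in the gas phase on the methyl hydrogen path, 50.4 kcal/mol, and that on the Z-alkene methylene hydrogen path, 51.1 kcal/mol, are about the same. What remains is the energy of the products against the reactant. In rising order of the reaction energy in electronic energy between the separate, relaxed molecules of the two sides at ωB97M-V/def2-TZVP//B3LYP-D3(BJ)/def2-SVP in the gas phase: the E-alkene methylene hydrogen path, 18.8 kcal/mol; the Z-alkene methylene hydrogen path, 20.0 kcal/mol, and the methyl hydrogen path, 20.8 kcal/mol, about the same.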